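How far does the barrier of the step `FC(F)(F)[C:2]([CH:1]=[CH2:8])=[CH2:3].COC(=O)C[CH:4]=[O:5]>>COC(=O)C[C@@H:4]1[CH2:8][CH:1]=[C:2](C(F)(F)F)[CH2:3][O:5]1` differ from level to level when every level works on the same optimised structures?

The ring in which the bonds change runs through C8, C1, C2, C3, O5 and C4: at the saddle point these reacting atoms form a ring of six atoms. In the drawn structures, C8 is the methylene end of the vinyl arm of the diene, and C3 is the methylene end on C2, the carbon that bears the trifluoromethyl group. C4 is the aldehyde carbon, O5 is its oxygen, and a methylene links C4 to the ester group. C8-C4 forms, and C3-O5 forms. In the same step C1-C2 rises to a double bond, C8-C1 drops to a single bond, C2-C3 drops to a single bond and C4-O5 drops to a single bond.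

As drawn, from left to right, this step is a hetero-Diels-Alder reaction of a diene with a heterodienophile.

The saddle point and the minima on both sides were optimised at B3LYP-D3(BJ)/def2-SVP. The other two levels, B3LYP-D3(BJ)/6-31G(d) and B3LYP-D3(BJ)/def2-TZVP, are single points on those geometries. Does the barrier shift when the basis set is exchanged? In which direction, and by how much, for each of the two basis sets? These questions stay open until the energies come in.

Throughout, unless something else is named, barriers are counted from the separated molecules and given in electronic energy, in the gas phase, at B3LYP-D3(BJ)/def2-SVP.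

Take the levels one basis set after another, beginning with B3LYP-D3(BJ)/6-31G(d). What does that change do? In the calculation, going from B3LYP-D3(BJ)/def2-SVP to B3LYP-D3(BJ)/6-31G(d)//B3LYP-D3(BJ)/def2-SVP, in electronic energy in the gas phase, moves the barrier, counted from the separated molecules, by 0.2 kcal/mol: the two values count as about the same. And what does the change to B3LYP-D3(BJ)/def2-TZVP do? Going from B3LYP-D3(BJ)/def2-SVP to B3LYP-D3(BJ)/def2-TZVP//B3LYP-D3(BJ)/def2-SVP, in electronic energy in the gas phase, raises the barrier, counted from the separated molecules, by 4.8 kcal/mol.

What are the barriers themselves? As computed, the barrier in electronic energy above the separated molecules in the gas phase, always with the saddle point and the minima on both sides as optimised at B3LYP-D3(BJ)/def2-SVP, comes to 15.3 kcal/mol at B3LYP-D3(BJ)/def2-SVP, 15.1 kcal/mol at B3LYP-D3(BJ)/6-31G(d) and 20.1 kcal/mol at B3LYP-D3(BJ)/def2-TZVP.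

The same levels apply to the other end of the path, from `C=CC(=C)C(F)(F)F` and `COC(=O)CC=O` to `COC(=O)C[C@@H]1CC=C(C(F)(F)F)CO1`. How does the step come out as a whole? Between the two sides the calculation has a -31.9 kcal/mol reaction energy in electronic energy between the separate, relaxed molecules of the two sides at B3LYP-D3(BJ)/def2-SVP in the gas phase. Next in the same order stands a -31.1 kcal/mol reaction energy in electronic energy between the separate, relaxed molecules of the two sides at B3LYP-D3(BJ)/6-31G(d)//B3LYP-D3(BJ)/def2-SVP in the gas phase. Then comes a -24.2 kcal/mol reaction energy in electronic energy between the separate, relaxed molecules of the two sides at B3LYP-D3(BJ)/def2-TZVP//B3LYP-D3(BJ)/def2-SVP in the gas phase. Outside that comparison, ωB97M-V/def2-TZVP, which benchmarks usually find more accurate, gives this step a barrier of 22.0 kcal/mol and a reaction energy of -31.2 kcal/mol on the same geometries.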